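`[cH:1]1[c:11]([c:6](c(cc1)OC)[OH:9])-[c:8]1[c:7]2[cH:2]ccc(OC)c2o[c:10]1-[c:5]1[cH:4]cccc1`

The moving part is the bond C8-C11, which links the furan ring of a benzofuran to a benzene ring carrying hydroxy and methoxy groups. The molecule is this: `[cH:1]1[c:11]([c:6](c(cc1)OC)[OH:9])-[c:8]1[c:7]2[cH:2]ccc(OC)c2o[c:10]1-[c:5]1[cH:4]cccc1`. What happens here is the passage of two linked aromatic rings through one plane. C8 lies in the furan ring and C11 in the benzene ring, and each ring is a rigid plate on the axis. The origin of the energies and geometries is a neural network potential named OrbMol v2. The drawing leaves several questions open. Which atoms meet as the plates pass through one plane? How far does the axis turn, and how tight do the contacts become? Does anything else move along? What does the passage cost, and does one end lie lower than the other?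

Of the four atoms beside the axis, C7 belongs to a fused ring, C10 bears an aryl ring, C1 bears a hydrogen and C6 bears a hydroxy group. Going through the plane brings C10 past C1 and C7 past C6. In the form it leaves the twist about C8-C11 is about 60°, at the transition state 0°, in the form it reaches about 60°. The torsion angle C10-C8-C11-C6 measures -179° at the transition state. In the form it leaves C8-C11 is 1.47 Å, at the transition state 1.50 Å, in the form it reaches 1.47 Å. In the form it leaves the angle C8-C11-C1 is 121°, at the transition state 120°, in the form it reaches 121°. Here C5 is the ring carbon bonded to C10, and H1 is the hydrogen on C1. At the saddle point, where C10 meets C1, C5···H1 is down to 2.19 Å. H2 sits on the benzene carbon next to C7, and O9 is the oxygen on C6. Where C7 passes C6, H2···O9 closes to 2.02 Å at the saddle point. A turn about C10-C5 comes with the motion. The potential imitates ωB97M-V/def2-TZVPD. Now the energies of the step can be read.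

Counting starts at the first minimum, with gas-phase electronic energy, if nothing else is said. The passage crosses a saddle point 12.9 kcal/mol above the start in electronic energy, and the same step carries a barrier of 13.5 kcal/mol in free energy at 298 K, low modes after Grimme. One initial conformer underlies the barrier. The end minus the start is 0.2 kcal/mol in electronic energy, too little to call one the lower. The free energy of the step at 298 K comes to 0.0 kcal/mol. The two plates can also meet in the plane with their partners exchanged. The passage with C10 facing C6 was not computed.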